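Which bonds have to be made and which broken in `O=[C:1]=[CH2:8].CO[C:4](OC)=[CH2:3]>>CO[C:4]1(OC)[C:1](=O)[CH2:8][CH2:3]1`, and what does the calculation give for this step?

The step drawn here, read from left to right, is a [2+2] cycloaddition of a ketene with an alkene to a cyclobutanone.

C8-C3 and C1-C4 are the two bonds that form. C8-C1 drops to a single bond, and C4-C3 drops to a single bond; each of these two pairs of atoms stays joined. On the left stands the ketene `O=[C:1]=[CH2:8]`, in which C1 is bonded to C8 and to the oxygen, and C8 is a methylene end. Beside it stands the alkene `CO[C:4](OC)=[CH2:3]`, in which C4 bears two methoxy groups and C3 is a methylene end. On the right stands a single molecule, the cyclobutanone `CO[C:4]1(OC)[C:1](=O)[CH2:8][CH2:3]1`, which has a four-membered ring. There C1 is the carbonyl carbon, joined to C4 and C8, and C4 carries both methoxy groups. C3 and C8 each bear two hydrogens.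

Both levels are run on one set of geometries, from B3LYP-D3(BJ)/def2-SVP; a reaction energy is the difference between the separate, relaxed molecules of the two sides; the energies are electronic, in the gas phase.

The reaction energy of this step is -18.7 kcal/mol at M06-2X/def2-TZVP, -21.6 kcal/mol at ωB97M-V/def2-TZVP: the reaction energy shifts by -2.9 kcal/mol.

Over 85 counted steps of this class, the shift has its median at -2.9 kcal/mol; -3.6 kcal/mol to -2.5 kcal/mol holds eight of ten; among those counted, this step lies inside that span.

For a further step in this class, take 2.9 kcal/mol off its reaction energy at M06-2X/def2-TZVP to estimate the one at ωB97M-V/def2-TZVP; the margin is 0.7 kcal/mol, that span's farthest reach from its median; the margin tells how well the one level can stand in for the other in this class, not how accurate either is.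

On this step -18.7 kcal/mol less 2.9 kcal/mol gives -21.6 kcal/mol, which is the value computed at ωB97M-V/def2-TZVP to the tenth.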